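Look at the groups on the reacting atoms in the step as drawn: `C[C:8](=O)[O:6]/[C:4](C)=[N:2]/c1ccoc1>>C[C:8](=O)[N:2](c1ccoc1)[C:4](C)=[O:6]`. As drawn, from left to right, this step is a Mumm rearrangement. C8 is a carbonyl carbon with a methyl group and a doubly bonded oxygen, and in the reactant its third partner is O6. O6 is the bridge of the reactant: it joins this acetyl group to C4. C4 has a methyl group of its own and a double bond to N2. The remaining substituent on N2 is a furan ring, attached through a ring carbon that has no bond to the ring oxygen. N2 has no hydrogen and no acyl group in the reactant. The step forms N2-C8 and breaks O6-C8. C4-O6 rises to a double bond, and C4-N2 drops to a single bond. The product is an imide: N2 now carries the furan ring and two acetyl groups, one built on C8 and one on C4, whose carbonyl oxygen is O6. As its zero a barrier has the reactant at its lowest located minimum; every barrier here is an electronic energy at B3LYP-D3(BJ)/def2-SVP; the geometries are those optimised in the gas phase, and a solvent model enters by single-point energies on them. In a conductor-like polarizable continuum model of acetonitrile this step's barrier is 16.8 kcal/mol; in the SMD (solvation model based on density) continuum model of acetonitrile it is 16.2 kcal/mol; that makes a shift of -0.6 kcal/mol. In the class as counted, 155 steps, the same change of model shifts the barrier by -0.5 kcal/mol in the median, and by -0.8 kcal/mol to -0.3 kcal/mol in eight of ten; this step, itself counted, lies within that span. When a further step of the class is taken up, to get the barrier in the SMD model of acetonitrile, take 0.5 kcal/mol off the one in the conductor-like model of acetonitrile, plus or minus 0.3 kcal/mol, the farthest that the span runs from its median; the margin tells how well the one model's barrier can stand in for the other's, nothing on either model's accuracy; the margin of this class is larger than half of its median shift (0.3 kcal/mol against 0.5 kcal/mol): in eight of ten counted steps the barrier shifts the same way, by -0.8 kcal/mol at one end and -0.3 kcal/mol at the other. Worked through for this step, 16.8 kcal/mol less 0.5 kcal/mol equals 16.3 kcal/mol, and the calculation in the SMD model of acetonitrile has 16.2 kcal/mol; the gap, 0.1 kcal/mol, lies inside the margin; with nothing taken off the gap would be 0.6 kcal/mol.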